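`FC(F)(F)[C:3]#[N+:8][S-:9].FC(F)(F)/[N:6]=[CH:2]/c1ccccc1`

Which bonds have to be made and broken, with C3-C2 and S9-N6 as the new ones, in the step `FC(F)(F)[C:3]#[N+:8][S-:9].FC(F)(F)/[N:6]=[CH:2]/c1ccccc1>>FC(F)(F)[C:3]1=[N:8][S:9][N:6](C(F)(F)F)[C@@H:2]1c1ccccc1`?

The step drawn here, read from left to right, is a 1,3-dipolar cycloaddition of a nitrile sulfide to an imine. This way round is one of two ways in which these two partners could add; calculation alone does not settle which way such partners take in an experiment.

The left side holds two separate molecules. The nitrile sulfide `FC(F)(F)[C:3]#[N+:8][S-:9]` is an open chain of three atoms, C3, N8 and S9, with a triple bond C3-N8, a formal positive charge on N8 and a formal negative charge on S9. The imine `FC(F)(F)/[N:6]=[CH:2]/c1ccccc1` has a double bond C2-N6. A trifluoromethyl group stands on C3 and another on N6, while C2 carries one hydrogen and a phenyl group. The right side holds one molecule, `FC(F)(F)[C:3]1=[N:8][S:9][N:6](C(F)(F)F)[C@@H:2]1c1ccccc1`, which contains a five-membered ring. That ring runs C3, N8, S9, N6, C2 and back to C3.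

The new bond C3-C2 joins the carbon end of the chain to the imine carbon, and the new bond S9-N6 joins the sulfur end to the imine nitrogen. No atom leaves either partner, and no bond breaks outright. C2-N6 drops to a single bond. C3-N8, drawn triple on the left, is drawn double on the right, and it is the one multiple bond of the ring. The formal charges on N8 and S9 are gone in the product. S9 has two neighbours there, N8 and N6, and N6 has three: C2, S9 and the carbon of its trifluoromethyl group. C2 has four different neighbours, namely hydrogen, the phenyl group, N6 and C3; it is a stereocentre, drawn in one configuration.

All energies are electronic energies in the gas phase; each reaction energy is taken between the separate, relaxed molecules of the two sides; only the level of the energy changes: the geometries are those of B3LYP-D3(BJ)/def2-SVP. At B3LYP-D3(BJ)/def2-SVP this step's reaction energy is -31.4 kcal/mol; at ωB97M-V/def2-TZVP it is -42.4 kcal/mol; the shift is -11.0 kcal/mol. Within the class, over 69 counted steps, shifts run from -6.8 kcal/mol to -4.4 kcal/mol in eight cases of ten, with a median of -5.4 kcal/mol; this step is not among those counted; it lies under that span. With a further step of this class in hand, its reaction energy at B3LYP-D3(BJ)/def2-SVP less 5.4 kcal/mol stands for the one at ωB97M-V/def2-TZVP, allowing 1.4 kcal/mol (how far the span above reaches from its median); the margin is on the shift between the two levels alone, not on how accurate either level is. Worked on this step, -31.4 kcal/mol less 5.4 kcal/mol makes -36.8 kcal/mol, against -42.4 kcal/mol at ωB97M-V/def2-TZVP, 5.6 kcal/mol away, outside the margin.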